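Question: for the fragmentation `C[C:3](N)([O:2][CH2:9][CH3:1])[CH3:5]>>C[C:3](N)=[CH2:5].[O:2]=[CH2:9].[CH4:1]`, how high is the barrier at each of the levels applied to the same set of optimised structures, and by how much does each differ from the level of the geometry?

Answer. At the saddle point the reacting atoms form a ring of six: C1, H5, C5, C3, O2 and C9. The ring can be traced through the labelled reactant `C[C:3](N)([O:2][CH2:9][CH3:1])[CH3:5]`. C3 carries an amino group, an unlabelled methyl group, the methyl carbon C5 with its hydrogen H5, and the ether oxygen O2. O2 is bonded to the methylene carbon C9, and C9 to the terminal methyl carbon C1. Around this ring three bonds break and one forms. C5-H5 breaks and C1-H5 forms, so H5 passes from one methyl carbon to the other. C9-C1 breaks, which sets the methyl group free with H5 as `C`. C3-O2 breaks, which parts the remaining atoms into two fragments. C3-C5 rises to a double bond in `C=C(C)N`. C9-O2 rises to a double bond in `C=O`. One molecule thus gives three.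

The saddle point and the minima on both sides of it were optimised at B3LYP-D3(BJ)/def2-SVP; every other level is a single point on those structures. Two questions are open. What does each level give for the barrier and for the reaction energy? By how much does each differ from the level of the geometry?

As a convention, what follows is electronic energy at B3LYP-D3(BJ)/def2-SVP in the gas phase wherever nothing else is named, with each barrier counted from the minimum at the reactant end of the path. For the barriers, the barrier in electronic energy above the minimum at the reactant end of the path in the gas phase, always with the saddle point and the minima on both sides as optimised at B3LYP-D3(BJ)/def2-SVP, comes to 79.4 kcal/mol at B3LYP-D3(BJ)/def2-SVP, 80.1 kcal/mol at B3LYP/def2-SVP, 89.4 kcal/mol at M06-2X/def2-TZVP and 88.6 kcal/mol at ωB97M-V/def2-TZVP.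

Now the energy between the two ends of the path. At the geometry's own level the step has a reaction energy in electronic energy between the minima at the two ends of the path at B3LYP-D3(BJ)/def2-SVP in the gas phase that comes to 26.5 kcal/mol. With the dispersion term left out, the single points yield a reaction energy in electronic energy between the minima at the two ends of the path at B3LYP/def2-SVP//B3LYP-D3(BJ)/def2-SVP in the gas phase that comes to 25.0 kcal/mol. The third level in the series gives a reaction energy in electronic energy between the minima at the two ends of the path at M06-2X/def2-TZVP//B3LYP-D3(BJ)/def2-SVP in the gas phase that comes to 28.9 kcal/mol. The fourth gives a reaction energy in electronic energy between the minima at the two ends of the path at ωB97M-V/def2-TZVP//B3LYP-D3(BJ)/def2-SVP in the gas phase that comes to 28.3 kcal/mol.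

There remain the differences in the barrier against the level of the geometry, taken in the same order. On the dispersion term: at B3LYP-D3(BJ)/def2-SVP, in electronic energy, the D3(BJ) dispersion term moves the barrier, counted from the minimum at the reactant end of the path, by 0.7 kcal/mol, which counts as about the same. For the next level, going from B3LYP-D3(BJ)/def2-SVP to M06-2X/def2-TZVP//B3LYP-D3(BJ)/def2-SVP, in electronic energy in the gas phase, raises the barrier, counted from the minimum at the reactant end of the path, by 10.0 kcal/mol. For the remaining level, going from B3LYP-D3(BJ)/def2-SVP to ωB97M-V/def2-TZVP//B3LYP-D3(BJ)/def2-SVP, in electronic energy in the gas phase, raises the barrier, counted from the minimum at the reactant end of the path, by 9.2 kcal/mol.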